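I begin with the drawing. `C(CC(O)=O)c1ccc(C#Cc2cccc(/C=C/[CH:1]=[CH2:9])c2/C=C/C=C)cc1.c1c(ccc(F)c1)[C:2]#[N+:4][O-:8]>>c1(ccc(CCC(O)=O)cc1)C#Cc1cccc(/C=C/[C@@H:1]2[O:8][N:4]=[C:2](c3ccc(F)cc3)[CH2:9]2)c1/C=C/C=C`

I take the substrate at its reacting end. C9 is a terminal methylene carbon and carries only hydrogens. C1 carries one hydrogen and is joined to a further carbon-carbon double bond, and that double bond is joined to the benzene ring. The neighbouring ring carbon bears a second, identical chain, and the drawing leaves it unchanged. The alkyne and the carboxylic acid tail are unchanged as well.

Now the other partner. C2 carries the fluorophenyl ring and is triply bonded to N4. N4 bears a formal positive charge and O8 a formal negative charge.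

Read left to right, the step is a cycloaddition of a nitrile oxide to a terminal alkene.

I list the changes. Two bonds must form: C9-C2 and C1-O8. C9-C1 becomes single. C2-N4 is drawn triple in the reactant and double in the product. The product carries a new five-membered ring. That much is settled. OrbMol v2 (a neural network potential) supplied coordinates and energies. The potential imitates ωB97M-V with def2-TZVPD. Geometries and energies both carry a correction from a small network taught on like steps at the potential's target DFT level.

The open questions come next. How long is each new bond at the transition state? The calculation has 2.13 Å for C9-C2 and 2.36 Å for C1-O8 at the transition state. I set the product beside that picture. There I read C9-C2 measuring 1.51 Å at the end of the path and C1-O8 measuring 1.45 Å at the product end of the path.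

Lengths alone do not give me bonding, so I turn to bond orders. GFN2-xTB yielded the Wiberg bond orders and the charges. What bond orders go with those lengths? For the new bonds I find C9-C2 with a bond order of 0.29 in the transition structure and C1-O8 with a bond order of 0.16. Beside them stand C9-C1 with a bond order of 1.60, C2-N4 with a bond order of 2.05 and N4-O8 with a bond order of 1.38.

Which partner gives charge to the other? I check that before I go on. The substrate has given up electron density at the saddle point, and the fluorophenyl nitrile oxide has taken up electron density at the transition state.

That leaves the energies. For what comes now, the scale is gas-phase electronic energy, from the two partners' complex.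

How high is the climb? The calculation puts it at a barrier of 18.3 kcal/mol. Only one starting conformer and arrangement of the partners was followed.

One question remains: what does the product side look like in energy? For the whole step I get a -39.8 kcal/mol reaction energy, from one end of the path to the other.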